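Let us put on the board what the forecaster could see, and what it could see nothing of. It had the two drawn molecules, the product, the list of bonds that change, and the method. It had no energy, no length and no bond order from the calculation.

The structures first. Partner A is `CC(C)[N:1]=[N+:5]=[N-:7]`, which bears N1, N5 and N7, and partner B is `C[C:4]1=[CH:8]C1`, which bears C4 and C8. The three nitrogens of partner A stand in a row, with the isopropyl group on N1. In partner B, C4 and C8 share the double bond of a three-membered ring, and C4 carries a methyl group. In the product N1-C8 forms and N7-C4 forms, so a five-membered ring closes, fused to the three-membered one. Nothing breaks as drawn. C8-C4 drops to a single bond, and so does N1-N5.

Now the reasoning from the drawings alone. The forecaster reasoned that the double bond in the small ring would bend toward its product shape easily. It thought that the cost of deforming the alkene should therefore be small. From this the forecaster concluded that the climb out of the complex should lie below that of an ordinary alkene. On the lengths, the forecaster argued that the methyl group on C4 would keep N7 a little further off. It also thought that the orbital weight of the alkene would sit on C8, and that N1-C8 should therefore be the slightly shorter contact. Both new bonds were expected to be still long at the saddle point. The forecaster reasoned that a reaction releasing much energy over a low barrier should have an early transition state.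

We turn to the optimised saddle point, where the reacting atoms form a ring of five atoms, and we start with the geometry. For the nitrogen that carries the isopropyl group the calculation finds N1-C8 measuring 2.23 Å at the transition state. The forecast of 2.22 Å for N1-C8 was 0.01 Å too short, which counts as a hit. At the methyl-bearing carbon the structure has N7-C4 measuring 2.26 Å. For this second contact, the forecast of 2.30 Å for N7-C4 was 0.04 Å too long, which counts as a hit. For scale, the finished ring shows N1-C8 measuring 1.43 Å at the product end of the path and N7-C4 measuring 1.45 Å.

How far have the bonds come at the saddle point? A word on terms: by bond order is meant the Wiberg bond order in the IAO basis, by charge the IAO charge, at B3LYP-D3(BJ)/def2-SVP. With that settled, N1-C8 stands at 26% of its change in bond order at the transition state, and N7-C4 stands at 25% of its change in bond order. Within the two partners we read a bond order of 1.58 for C8-C4 and a bond order of 1.46 for N1-N5. As to where the saddle point lies on the path, the blind forecast that the transition state would be early holds: the saddle point is early.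

That leaves the energies, and we need a convention before we write any on the board: energies are given in electronic energy at ωB97M-V/def2-TZVP//B3LYP-D3(BJ)/def2-SVP in the gas phase, unless something else is named, and a barrier is counted from the complex of the two partners. What does it cost to bring each partner into shape? Here the 15.6 kcal/mol of electronic energy to distort partner A, the 6.5 kcal/mol of electronic energy to distort partner B and the electronic interaction energy of -12.2 kcal/mol between them add up to the barrier of 9.9 kcal/mol in electronic energy above the separated molecules at B3LYP-D3(BJ)/def2-SVP in the gas phase. Between the two ends of the path the computed profile has a -51.0 kcal/mol reaction energy in electronic energy between the minima at the two ends of the path at ωB97M-V/def2-TZVP//B3LYP-D3(BJ)/def2-SVP in the gas phase. The climb itself comes out as a barrier of 18.7 kcal/mol in electronic energy above the complex of the two partners at ωB97M-V/def2-TZVP//B3LYP-D3(BJ)/def2-SVP in the gas phase. Set against that number, the blind forecast of 12.0 kcal/mol for the barrier in electronic energy above the complex of the two partners at ωB97M-V/def2-TZVP//B3LYP-D3(BJ)/def2-SVP in the gas phase was 6.7 kcal/mol too low.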